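For `COc1ccc([C:1](=[CH2:3])[CH2:6][O:5][C:7](SC)=[S:8])cc1>>COc1ccc([C:1]([CH2:3][S:8][C:7](SC)=[O:5])=[CH2:6])cc1`, the bond to be made is S8-C3 and the bond to be broken is O5-C6. The step drawn here, read from left to right, is a concerted [3,3] rearrangement of an O-allylic thiono compound to the S-allylic thiolo compound. The reactant `[CH2:3]=[C:1]([CH2:6][O:5][C:7](=[S:8])SC)c1ccc(OC)cc1` carries a para-methoxyphenyl group on C1, the central carbon of its allyl unit. C1 has a double bond to the terminal methylene carbon C3 and a single bond to the methylene carbon C6. C6 bears O5, which has a second single bond to C7. C7 is a thiocarbonyl carbon: it has a double bond to S8, a terminal sulfur bound to no other atom, and a single bond to the sulfur of a methylsulfanyl group. Read along the skeleton, the reacting atoms form an open chain: C3, C1, C6, O5, C7, S8. The bond to be made joins the two ends of this chain, and the bond to be broken lies at its centre. Two further changes occur on the oxygen and sulfur side: C7-O5 rises to a double bond and S8-C7 drops to a single bond. Two more occur in the allyl unit: C6-C1 rises to a double bond and C1-C3 drops to a single bond. In the product `[CH2:6]=[C:1]([CH2:3][S:8][C:7](=[O:5])SC)c1ccc(OC)cc1`, C3 is a methylene carbon bearing S8, C6 is a terminal methylene carbon, and C7 is a carbonyl carbon between two sulfur atoms. Gas phase, electronic energies, barriers from the reactant at its lowest located minimum; the geometries come from B3LYP-D3(BJ)/def2-SVP. This step's barrier reads 24.3 kcal/mol at B3LYP-D3(BJ)/def2-SVP and 23.4 kcal/mol at B3LYP-D3(BJ)/def2-TZVP, a move by -0.9 kcal/mol. Of its class 201 steps are computed alike: for them that move has a median of -1.4 kcal/mol, and eight of ten lie between -2.1 kcal/mol and -0.8 kcal/mol: this step lies inside that span. Add the class's median to a barrier at B3LYP-D3(BJ)/def2-SVP: in eight of ten or more of these steps the sum lay within 0.7 kcal/mol of the barrier at B3LYP-D3(BJ)/def2-TZVP; on a next step of the class allow for as much. 0.9 kcal/mol is this step's miss with nothing added, 0.5 kcal/mol its miss with the median added (24.3 kcal/mol gives 22.9 kcal/mol, against 23.4 kcal/mol at B3LYP-D3(BJ)/def2-TZVP); the second is within the allowance. This step belongs to the 201 steps counted.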